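`C=C[C:4]#[N+:1][O-:2].C/[CH:5]=[N:7]/c1ccc(F)cc1>>C=C[C:4]1=[N:1][O:2][C@H:5](C)[N:7]1c1ccc(F)cc1`

`FC(F)(F)[C:4]#[N+:1][O-:2].C/[CH:5]=[N:7]/c1ccc(F)cc1>>C[C@H:5]1[O:2][N:1]=[C:4](C(F)(F)F)[N:7]1c1ccc(F)cc1`

The two reactions drawn here belong to one class: read from left to right, each is a 1,3-dipolar cycloaddition of a nitrile oxide to an imine.

The single change between the two structures is the group bonded to C4: a vinyl group in the vinyl member, a trifluoromethyl group in the trifluoromethyl member. In each nitrile oxide, C4 is triple-bonded to N1, and N1 is singly bonded to O2; N1 carries a positive formal charge and O2 a negative one. The imine is the same molecule in both members: C5 bears a methyl group and a hydrogen and is double-bonded to N7, and N7 bears a para-fluorophenyl ring. In both reactions two bonds form, C4-N7 and O2-C5, and no bond breaks as drawn. C4-N1 drops to a double bond, and N7-C5 drops to a single bond. The varied group stands directly on C4, an atom that gains a bond in the reaction. The bonds within that group are drawn alike on both sides of the arrow: the carbon-carbon double bond of the vinyl group and the three carbon-fluorine bonds of the trifluoromethyl group stand unchanged in the products. Each product is a five-membered ring running through C4, N1, O2, C5 and N7 and back to C4, with no formal charges. In it C4 holds the varied group, N7 the para-fluorophenyl ring, and C5 the methyl group and a hydrogen; C5 is a stereocentre, drawn in a single configuration.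

Electronic energy and the gas phase hold for every barrier here; gaps of 1.0 kcal/mol or less are left uncalled; no structure is optimised anew for either level: the geometries are those of B3LYP-D3(BJ)/def2-SVP; the zero of both barriers is the separated molecules.

For the vinyl member the barrier at B3LYP-D3(BJ)/def2-SVP is 3.8 kcal/mol, for the trifluoromethyl member it is 2.2 kcal/mol; the gap is 1.6 kcal/mol, and the lower barrier is the trifluoromethyl member's.

At ωB97M-V/def2-TZVP, the vinyl member has a barrier of 7.8 kcal/mol and the trifluoromethyl member one of 6.9 kcal/mol; the gap, 0.9 kcal/mol, is too close to call.

The change from B3LYP-D3(BJ)/def2-SVP to ωB97M-V/def2-TZVP moves the vinyl member's barrier by +4.0 kcal/mol and the trifluoromethyl member's by +4.7 kcal/mol; the gap, the trifluoromethyl member's barrier less the vinyl member's, goes from -1.6 kcal/mol to -0.9 kcal/mol: a move of 0.7 kcal/mol.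

Across 70 counted pairs of 61 reactions in this class, the sizes of the moves have these medians: 4.0 kcal/mol for a barrier, 0.6 kcal/mol for a gap; for eight of ten gaps the move is 1.0 kcal/mol or less; the order that is called at B3LYP-D3(BJ)/def2-SVP, in 59 pairs, stands at ωB97M-V/def2-TZVP in 45, is turned round in 1 and is too close to call in 13; the count holds this pair too.

If a further pair of this class is in question, what the gap is at B3LYP-D3(BJ)/def2-SVP serves as the estimate at ωB97M-V/def2-TZVP, and 1.0 kcal/mol is what eight of ten keep within; the barriers themselves move at least twice as far: 4.0 kcal/mol in the median against 0.6 kcal/mol; these numbers leave aside how near either level comes to the truth.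

Here the gap moves by 0.7 kcal/mol and so lies within the 1.0 kcal/mol that eight of ten keep; the order of the two is called at B3LYP-D3(BJ)/def2-SVP and too close to call at ωB97M-V/def2-TZVP.

How often such an estimate holds was counted on some computed cases of the class; for further cases it may hold less often.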